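Start with what is drawn. The ylide `CC/[CH:3]=[N+:1](\C)[CH2-:5]` has a bare methylene end at C5, a methyl group on N1 and an ethyl group on C3. The alkyne `C[C:7]#[C:6]Br` carries bromine on C6 and a methyl group on C7. C3-C6 forms and C5-C7 forms, so a five-membered ring closes, giving `CC[C@@H]1C(Br)=C(C)CN1C`, where bromine and methyl sit on the remaining double bond.

What would one expect from this alone? The forecaster reasoned that the ylide sits at high energy with nothing to tame its carbanionic end, so that its frontier gap to the alkyne should be small. It thought that bromine should help the alkyne take up electrons somewhat, while the methyl group on C7 might get in the way somewhat. The forecaster concluded that the barrier should be low but positive. For the reaction energy, the forecaster argued that trading pi bonds for two new sigma bonds should release a great deal, and that turning the charge-separated ylide into a neutral cyclic amine should add to this.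

Now the convention for my own later use: energies are given in electronic energy at ωB97M-V/def2-TZVP//B3LYP-D3(BJ)/def2-SVP in the gas phase, unless something else is named, and a barrier is counted from the separated molecules. For the saddle point the calculation gives a -1.9 kcal/mol barrier in electronic energy above the separated molecules at ωB97M-V/def2-TZVP//B3LYP-D3(BJ)/def2-SVP in the gas phase. On that number: the blind forecast of 8.0 kcal/mol for the barrier in electronic energy above the separated molecules at ωB97M-V/def2-TZVP//B3LYP-D3(BJ)/def2-SVP in the gas phase was 9.9 kcal/mol too high. The whole step has a reaction energy in electronic energy between the separate, relaxed molecules of the two sides at ωB97M-V/def2-TZVP//B3LYP-D3(BJ)/def2-SVP in the gas phase that comes to -100.2 kcal/mol. The blind forecast of -60.0 kcal/mol for the reaction energy in electronic energy between the separate, relaxed molecules of the two sides at ωB97M-V/def2-TZVP//B3LYP-D3(BJ)/def2-SVP in the gas phase was 40.2 kcal/mol too high.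

Next, the kind of energy, one rung at a time. With zero-point energy I get a -0.7 kcal/mol barrier in electronic energy with zero-point energy above the separated molecules at ωB97M-V/def2-TZVP//B3LYP-D3(BJ)/def2-SVP in the gas phase. The enthalpy of activation is the enthalpy of the saddle point minus the enthalpy of the starting point. Here that is a -1.0 kcal/mol barrier in enthalpy above the separated molecules at ωB97M-V/def2-TZVP//B3LYP-D3(BJ)/def2-SVP in the gas phase. The plain harmonic treatment yields a 10.4 kcal/mol barrier in free energy (harmonic, 1 atm) above the separated molecules at ωB97M-V/def2-TZVP//B3LYP-D3(BJ)/def2-SVP in the gas phase. Treating the low modes differently and changing the standard state leaves a 9.2 kcal/mol barrier in free energy (low modes after Grimme, 1 M) above the separated molecules at ωB97M-V/def2-TZVP//B3LYP-D3(BJ)/def2-SVP in the gas phase.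

Last, the zero of the count. The two partners form a complex on the way in, and from there the saddle point has a 2.4 kcal/mol barrier in electronic energy above the complex of the two partners at ωB97M-V/def2-TZVP//B3LYP-D3(BJ)/def2-SVP in the gas phase. The same zero with the last kind of free energy comes with a 4.7 kcal/mol barrier in free energy (low modes after Grimme, 1 M) above the complex of the two partners at ωB97M-V/def2-TZVP//B3LYP-D3(BJ)/def2-SVP in the gas phase.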